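Notes to self on one ring closure. What the forecaster could see: the structures, the bonds that change, the level, the medium and the question put to it. What it could not see: any number of the calculation. Here is the step as drawn: `Cc1cc(-c2ccc(C(F)(F)F)cc2)c[c:7]([N:4]=[N+:8]=[N-:2])[n:3]1>>Cc1cc(-c2ccc(C(F)(F)F)cc2)c[c:7]2[n:4][n:8][n:2][n:3]12`. The step drawn here, read from left to right, is an azide-tetrazole ring closure.

Read the left side first. The six-membered ring is a pyridine with N3 as its ring nitrogen. C7 stands next to N3 and carries the azide chain N4, N8, N2, drawn with a positive formal charge on N8 and a negative one on N2. The other carbon next to N3 carries the methyl group. The carbon across the ring from N3 carries a phenyl ring, and that phenyl ring has a trifluoromethyl group opposite its link to the pyridine. Now the right side. N2 is bonded to N3, so a five-membered ring closes through N3, C7, N4, N8 and N2, fused to the six-membered ring at C7 and N3. The one bond drawn as new is N3-N2, and no bond is drawn as breaking.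

From these drawings the forecaster reasoned toward a barrier. It reasoned that the price would be the bending of the azide unit and the removal of N3 from full participation in the ring, set against what the nascent tetrazole would give back. The forecaster thought the electron density at N3 would matter most. It expected the methyl group to help N3 act as a nucleophile, and it expected the distant aryl group with its trifluoromethyl group to disfavour closure mildly. The forecaster concluded that these two effects would roughly cancel. The barrier should then sit close to that of the unsubstituted parent. On geometry the forecaster reasoned that the azide would only have to bend, and that the new bond would still be weak and long at the crossing. It expected N3-N2 there to stretch well beyond a single bond, somewhere between the nonbonded separation of the reactant and the product bond. It concluded that the transition state would be central, with a long forming bond.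

Now the calculation. Between the open azide and the closed ring it locates a saddle point with a single imaginary frequency of 266i cm-1. The path runs in one stage.

Next, the new link itself. The path ends with N3-N2 measuring 1.35 Å at the product end of the path, and the saddle point comes with N3-N2 measuring 2.00 Å at the transition state. The forecast of 1.95 Å for N3-N2 is 0.05 Å shorter than the calculated value and counts as a hit.

Then the electronic side of the same geometry. The bond orders are of Wiberg's kind, in the IAO basis and the charges are IAO charges, at B3LYP-D3(BJ)/def2-SVP. The forming link shows an N3-N2 bond order of 0.43 at the transition state, and N3-N2 has covered 36% of the way to its product bond order. Along the chain the calculation has a C7-N4 bond order of 1.17 beside an N8-N2 bond order of 2.10. On the look of the saddle point, the blind forecast that the transition state would be central does not hold: the transition state is early.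

Last come the energies, with the convention first. Here the level is PBE0-D3(BJ)/def2-TZVP//B3LYP-D3(BJ)/def2-SVP in the gas phase, energies are told in free energy (harmonic, 1 atm) and a barrier is measured from the reactant at its lowest located minimum, save where something else is named. For the whole closure the calculation has a -2.9 kcal/mol reaction energy in free energy (harmonic, 1 atm) between the reactant and the product, each at its lowest located minimum at PBE0-D3(BJ)/def2-TZVP//B3LYP-D3(BJ)/def2-SVP in the gas phase.

Now the continuum models. Going from the gas phase to the SMD (solvation model based on density) continuum model of toluene at B3LYP-D3(BJ)/def2-SVP, in electronic energy, lowers the barrier, counted from the reactant at its lowest located minimum, by 1.4 kcal/mol. Going from the gas phase to the SMD (solvation model based on density) continuum model of acetonitrile at B3LYP-D3(BJ)/def2-SVP, in electronic energy, lowers the barrier, counted from the reactant at its lowest located minimum, by 2.2 kcal/mol.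

Level after level on the same structures (the saddle point and the minima on both sides, from B3LYP-D3(BJ)/def2-SVP), the barrier in free energy (harmonic, 1 atm) above the reactant at its lowest located minimum in the gas phase reads 20.6 kcal/mol at B3LYP-D3(BJ)/def2-SVP, 18.7 kcal/mol at B3LYP/6-31G(d), 23.8 kcal/mol at M06-2X/def2-TZVP, 20.4 kcal/mol at ωB97M-V/def2-TZVP and 20.2 kcal/mol at PBE0-D3(BJ)/def2-TZVP. The blind forecast of 22.0 kcal/mol for the barrier in free energy (harmonic, 1 atm) above the reactant at its lowest located minimum at PBE0-D3(BJ)/def2-TZVP//B3LYP-D3(BJ)/def2-SVP in the gas phase lies 1.8 kcal/mol over the calculated value and counts as a hit.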